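Both sides of this step keep the same side chain, ending in a naphthylamine and a benzofuran ring, and cobalt keeps its phosphine and carbon monoxide ligands. Here is the step you asked about: `[CoH:4]<-1(<-[C-]#[O+])(<-[C-:5]#[O+])(<-[P:6](C)(c2ccccc2)C)<-[CH:2](=[CH2:1]1)C[C@H](Nc1cccc2ccccc21)c1cc2c(o1)cccc2>>[Co:4](<-[C-]#[O+])(<-[C-:5]#[O+])(<-[P:6](C)(C)c1ccccc1)[CH2:1][CH2:2]C[C@@H](c1cc2c(o1)cccc2)Nc1c2ccccc2ccc1`

The step is a hydride shift from cobalt to the inner carbon of a bound alkene. C1 is the terminal carbon of the alkene, C2 carries the side chain, and the phenyl ring stays on P6. At the start Co4 holds dimethylphenylphosphine and two carbon monoxide ligands. At the start the alkene is already lined up with the bond from Co4 to H4. At the start P6 stands opposite H4 on Co4, and at the end it still stands opposite H4. Both geometries and energies stem from the neural network potential OrbMol v2; OrbMol v2 aims to copy ωB97M-V/def2-TZVPD, and a small network taught at that level on similar steps corrected energies and geometries alike. The complex was computed as a singlet throughout. This is a single step of the cycle, from a complex treated as formed. No other reactive group of the molecule was examined.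

The forecaster saw the drawing, the kind of step, the method and a note on the starting form, but no number. The forecaster reasoned that the hydride needed little reorganisation and that the migration was therefore easy. It judged the bond from cobalt to the hydride fairly weak, and it expected the strongly donating phosphine to loosen that bond further while the carbon monoxide ligands kept the metal electrophilic enough to hold the alkene firmly. It reasoned that the naphthylamine and benzofuran groups lay away from the changing bonds and added only mild strain, and that moving the metal onto terminal C1 suited them well. It weighed a new bond from carbon to hydrogen and a metal-carbon sigma bond against the lost bond from metal to hydrogen and the alkene's pi bond, and it expected mild exothermicity. It also judged that a residual agostic contact, or a weak contact from the arene or nitrogen, recovered part of what the electron-poor metal lost. Finally, it pictured a somewhat early but compact saddle point, with H4 bridging Co4 and C2.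

Gas-phase electronic energy is meant, counted from the starting form. The calculation yields a 1.8 kcal/mol barrier. A single starting conformer underlies the barrier. On the barrier the forecaster gave 9.0 kcal/mol, which is 7.2 kcal/mol too high. Beside it stands a barrier that comes to 3.0 kcal/mol for the way back, and the second minimum sits 1.2 kcal/mol below the first. The guess for the end minus the start, -6.0 kcal/mol, lay 4.8 kcal/mol too low.

Now to the bonds: C2-H4 forms while Co4-H4 and Co4-C2 turn into an agostic contact. At the saddle point C2-H4 is 1.63 Å, at the end 1.23 Å, and the guess for C2-H4 at the saddle point, 1.65 Å, lay 0.02 Å too long. At the start Co4-H4 is 1.47 Å, at the saddle point 1.50 Å, at the end 1.63 Å, and the guess of 1.53 Å for Co4-H4 at the transition state proved 0.03 Å too long. Co4-C2 is 2.24 Å at the start, 2.14 Å at the transition state and 2.15 Å at the end. Where does H4 finish? At the end H4 and C2 are held by Co4 in an agostic contact that is not drawn. What happens to the alkene carbons? C2-C1 passes from 1.36 Å through 1.40 Å in the transition structure to 1.48 Å, and Co4-C1 goes from 2.07 Å in the transition state to 1.97 Å at the end. The angle C1-Co4-H4 is 88° at the saddle point. And the ligands on cobalt? Co4-P6 passes from 2.19 Å at the start to 2.16 Å at the saddle and to 2.12 Å at the end, and Co4-C5 comes to 1.78 Å in the transition state, against 1.76 Å at the start and 1.81 Å at the end.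

How far can you lean on these figures? One barrier of the step, forward or back, lies near the method's error. Electronic energies contain no zero-point energy, while a hydrogen moves in this step. Forms with the ligands rearranged were not computed. Which carbon ends on cobalt was set by the drawing and not found by the calculation.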